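The starting molecule, `CC(O)NNC=O`, is drawn with labels as `N(N[CH:8]([OH:5])[CH3:6])[CH:4]=[O:9]`. A methyl carbon, C6, is bonded to C8. C8 also carries the hydrogen H8, a hydroxyl group made of O5 and Ha, and one nitrogen of a nitrogen-nitrogen unit. The neighbouring nitrogen bears a formyl group, in which C4 is doubly bonded to O9. The drawing places an alcohol carbon at one side of the two nitrogens and a carbonyl carbon at the other. On what the opening step changes: in step 1 C4-H8 and O9-Ha form and C8-H8 and O5-Ha break.

That gives `CC(=O)NNCO`, with labels `N(N[C:8](=[O:5])[CH3:6])[CH2:4][OH:9]`. In this product C8 is a carbonyl carbon, doubly bonded to O5, and it keeps its methyl group and its nitrogen. C4 now carries the former H8 and a hydroxyl group made of O9 and Ha. C8-O5 rises to a double bond and C4-O9 drops to a single bond. No ring is opened or closed between the two drawings, and the skeleton of carbon, nitrogen and oxygen atoms is bonded as before. What was the alcohol side of the molecule has become an amide carbonyl, and what was the formyl group has become a hydroxymethyl group.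

Each step is known by three pictures only: its reactant, its saddle point and its product. At the saddle point of this step the reacting atoms form a ring of six atoms: C8, H8, C4, O9, Ha and O5. How far has each of the four bonds to hydrogen come in that one picture? The optimised structure has 1.33 Å for C4-H8 and 1.49 Å for O9-Ha and 1.48 Å for C8-H8 and 1.05 Å for O5-Ha at the saddle point of step 1. A word on terms: by bond order is meant the Wiberg bond order in the IAO basis, by charge the IAO charge, at B3LYP-D3(BJ)/def2-SVP on the data set's geometries. The two forming bonds show a C4-H8 bond order of 0.52 at the saddle point of step 1 and an O9-Ha bond order of 0.23. The two breaking bonds show a C8-H8 bond order of 0.37 and an O5-Ha bond order of 0.63. The two carbon-oxygen bonds of the ring have a C8-O5 bond order of 1.22 and a C4-O9 bond order of 1.43.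

How high does this saddle point lie? A barrier counts from the side before its step, each molecule optimised on its own, and stands, like every energy here, at B3LYP-D3/TZVP in the gas phase; all are electronic energies, without zero-point or thermal corrections. The energies are the RGD1 data set's own, at B3LYP-D3/TZVP; the set tied each saddle point to its reaction by a trained classifier and reports no path followed from any of them at a DFT level; bond orders and charges are ours, at B3LYP-D3(BJ)/def2-SVP on its geometries. Does each saddle point belong to the two sides drawn for it? The calculation finds a barrier of 57.9 kcal/mol for step 1. With it comes a reaction energy of -2.8 kcal/mol for step 1.

One atom, one label, from the first structure to the last: that is our bookkeeping. Among like atoms of a molecule the calculations do not say which one carries a label on.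

The product just described is the reactant of the second step. In it the hydroxyl group on C4, made of O9 and Ha, and the acetyl group, made of C8, O5 and C6, stand at the two sides of the nitrogen-nitrogen unit. In step 2 C6-Ha and C8-O9 form and O9-Ha and C6-C8 break. The products are `O=C1NNCO1`, with labels `N1N[C:8](=[O:5])[O:9][CH2:4]1`, and `C`, with labels `[CH4:6]`. One molecule has become two, and a ring has closed. In the cyclic product O9 is bonded to both C4 and C8, and C8 keeps its double bond to O5 and its nitrogen. The ring as drawn has five members: two nitrogens, two carbons and one oxygen. The small product is methane, in which C6 holds its three methyl hydrogens and Ha.

At the saddle point of this step the reacting atoms form a ring of four atoms: C6, Ha, O9 and C8. How far has each of the four bonds come there? The geometry has 1.36 Å for C6-Ha and 1.92 Å for C8-O9 and 1.28 Å for O9-Ha and 2.10 Å for C6-C8 at the saddle point of step 2. The forming bonds show a C6-Ha bond order of 0.42 and a C8-O9 bond order of 0.36. The breaking bonds show an O9-Ha bond order of 0.36 and a C6-C8 bond order of 0.34. The energy profile of this step has a barrier of 89.4 kcal/mol for step 2. In the other direction stands a reverse barrier of 79.0 kcal/mol for step 2. The step comes with a reaction energy of 10.4 kcal/mol for step 2.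

From the first structure to the last, by the labels: C4-H8, C6-Ha and C8-O9 are there at the end and were not at the start; C8-H8, O5-Ha and C6-C8 were there at the start and are not at the end; O9-Ha forms and breaks again on the way.

Which other steps lead out of the product of the first step, and how high are their barriers? Nothing computed for this case speaks to that question.

The data set computed each step by itself, as a separate entry. Laying them end to end is our doing: one entry's product is the next entry's reactant, and its energies in the two entries agree within 0.05 kcal/mol. Nothing in the numbers says that a molecule would take this road.

One matter is what stands on either side of the product of the first step. From the product of step 1 the way back is lower than the way on: 60.7 kcal/mol back over step 1's saddle point, 89.4 kcal/mol on over step 2's. On the barriers set side by side: the largest barrier, 89.4 kcal/mol, is step 2's, and no rise to a later saddle point is larger: judged by electronic energy, step 2 is the slowest step of this chain.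

The remaining matter is where the points of this chain of steps stand on one common scale. No point of this chain lies higher than the saddle point of step 2, 86.6 kcal/mol above the starting molecule. In full: the product of step 1 lies 2.8 kcal/mol below the starting molecule; step 2's barrier is 89.4 kcal/mol; so its saddle point lies 86.6 kcal/mol above the starting molecule. Finally, the end of this chain lies 7.6 kcal/mol above the starting molecule.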